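The groups on and next to the reacting atoms can be read off the step as drawn, `C[C:5](=O)[N:4](C)/[C:2](C)=[N:9]/c1cccc(C#N)c1>>C[C:5](=O)[N:9](c1cccc(C#N)c1)/[C:2](C)=[N:4]/C`. As drawn, from left to right, this step is a 1,3-shift of an acyl group between the two nitrogens of an amidine.

At the centre of the reactant stands C2, which bears a methyl group and is joined to both nitrogens. N4 is joined to C2 by a single bond and carries two further groups: a methyl group and the acetyl group, whose carbonyl carbon is C5. N9 is joined to C2 by a double bond and carries one further group, a phenyl ring with a cyano group in the meta position. Besides N4, C5 bears its carbonyl oxygen and a methyl group. Read from C5, the reactant is an amide with N4 as its nitrogen. C5 and N9 are linked through N4 and C2 alone. The two nitrogens differ as drawn, one with a methyl group and the other with an aryl group, and the product is therefore an isomer of the reactant and a different molecule.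

C5-N9 forms and C5-N4 breaks. In the same step, N4-C2 rises to a double bond and C2-N9 drops to a single bond. New in the product is the placing of the acetyl group: N9 now bears it, along with the aryl group and C2, all by single bonds, while N4 now bears its methyl group and is the doubly bonded nitrogen on C2. The cyano group and the ring that carries it take no part in any of these bond changes.

Barriers from the reactant at its lowest located minimum, in electronic energy, in the gas phase, on geometries optimised at B3LYP-D3(BJ)/def2-SVP. The barrier of this step: 30.3 kcal/mol at B3LYP-D3(BJ)/def2-SVP; 30.2 kcal/mol at B3LYP-D3(BJ)/def2-TZVP; the move, -0.1 kcal/mol. Of its class 49 steps are computed alike: for them that move has a median of +0.2 kcal/mol, and eight of ten lie between -0.4 kcal/mol and +1.0 kcal/mol: this step lies inside that span. A small median move, +0.2 kcal/mol: what counts on a next step of this class computed alike is the allowance, 0.8 kcal/mol around the barrier at B3LYP-D3(BJ)/def2-SVP with the median added: it held in eight of ten or more of these steps. This step's own sum, 30.5 kcal/mol, misses its barrier at B3LYP-D3(BJ)/def2-TZVP by 0.3 kcal/mol: within the allowance; with nothing added the two barriers lie 0.1 kcal/mol apart; this step is one of the 49 steps counted.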